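The reactant of `CO[C@@H]1[C@@H](C=O)[C@H:2]2[N:5]=[N:7][C@:6]1(C)[N:9]=[N:4]2>>CO[C@@H]1[C@@H](C=O)[CH:2]=[N:5][N:7]=[C:6]1C.[N:4]#[N:9]` has a methyl group on C6. The ring carbon next to C6 carries a methoxy group and one hydrogen; the ring carbon next to C2 carries a formyl group and one hydrogen, and these two carbons are bonded to each other. C6 has no hydrogen of its own, so its four bonds go to the methyl carbon, the methoxy-bearing carbon, N7 and N9. C2 has one hydrogen, the formyl-bearing carbon, N5 and N4 as its neighbours. N5 and N7 share a double bond, N4 and N9 share another, and each of these nitrogen pairs spans from C2 to C6. Two bonds break in the reaction, C6-N9 and N4-C2, and the pair N4 and N9 leaves as dinitrogen, a free molecule in which N9-N4 is a triple bond. At the other pair, C6-N7 rises to a double bond, C2-N5 rises to a double bond, and N5-N7 drops to a single bond. The organic product has one ring, of six atoms.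

A card (a summary in numbers, counted over reactions of one class) of this reaction's class rests on 30 reactions that we have computed ourselves; each is, as drawn, a retro-Diels-Alder loss of dinitrogen from the bridged adduct of an azine and an alkene or allene; these reactions all start from the adduct of 3-methyl-1,2,4,5-tetrazine and an (E)-1,2-disubstituted alkene. The setting: electronic energy, ωB97M-V/def2-TZVP//B3LYP-D3(BJ)/def2-SVP, the gas phase; a barrier is measured from the minimum at the reactant end of the path. With 12.0 kcal/mol as their median, eight of ten of the card's barriers fall between 11.4 kcal/mol and 13.0 kcal/mol. Tried on its own members, each left out in turn, the median of the others misses the calculated barrier by 0.6 kcal/mol on the mean; 100% of these estimates lie within two kcal/mol. Made without this reaction, the estimate is 12.1 kcal/mol. 11.4 kcal/mol is the barrier from this reaction's own calculation. That lies at the lower edge of the span of the card's middle eight tenths, within 0.1 kcal/mol of that end. The estimate is 0.7 kcal/mol too high; this miss is about as large as the card's mean error, 0.6 kcal/mol. The card tells the two breaking bonds by their length: in each of its reactions the shorter one and the longer one; at the saddle point, for the shorter breaking bond (N4-C2 here) eight of ten of the card's reactions have 1.77 Å to 1.81 Å, the card estimates 1.79 Å, and the calculation gives 1.80 Å; for the longer breaking bond (C6-N9 here) eight of ten of the card's reactions have 1.81 Å to 1.85 Å, the card estimates 1.83 Å, and the calculation gives 1.81 Å.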